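Six atoms make up the ring in which the bonds change, and at the transition state this ring has the shape of a boat. In the reactant `[CH2:1]=[CH:9][O:8][CH2:6]/[CH:4]=[CH:2]/C(F)(F)F` the same six atoms form an open chain: C1 is joined to C9, C9 to O8, O8 to C6, C6 to C4 and C4 to C2, and the two ends of this chain, C1 and C2, are unbonded. With its labels the molecule reads `FC(F)(F)/[CH:2]=[CH:4]/[CH2:6][O:8][CH:9]=[CH2:1]`. It is an ether. On one side, O8 bears a vinyl group, made up of C9 and the methylene end C1, joined by a double bond. On the other side, O8 bears the methylene carbon C6, which leads on to a second double bond, between C4 and C2, drawn as the (E) isomer. The one substituent in the molecule is the trifluoromethyl group, and it sits on C2, at one end of the chain. Beyond it, the five carbons of the ring carry hydrogen alone: one each on C2, C4 and C9, and two each on C1 and C6.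

The step is `FC(F)(F)/[CH:2]=[CH:4]/[CH2:6][O:8][CH:9]=[CH2:1]>>FC(F)(F)[C@H:2]([CH2:1][CH:9]=[O:8])[CH:4]=[CH2:6]`. In it, a new bond C1-C2 forms and O8-C6 breaks. In the same step, C9-O8 rises to a double bond and C6-C4 rises to a double bond, while C1-C9 drops to a single bond and C4-C2 drops to a single bond.

The product `[CH2:6]=[CH:4][C@@H:2]([CH2:1][CH:9]=[O:8])C(F)(F)F` is an open-chain aldehyde. C9 and O8 are its aldehyde group, and the methylene carbon C1 links this group to C2. The trifluoromethyl group stays on C2, which now also bears C1, C4 and one hydrogen; these four different groups make C2 a stereocentre, drawn here with one configuration. C4 and C6 form a new vinyl group on C2, with C6 as its methylene end.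

This reaction's class has a card, which rests on 54 reactions of our own computing; each is, as drawn, a Claisen-type [3,3]-sigmatropic rearrangement of an allyl vinyl or allyl aryl ether, sulfide or amine, and has a path that joins its two ends; all of them are computed here along the path that passes through a boat-shaped saddle point, start from a 6-substituted allyl vinyl ether, and vary in the (E) group on the end carbon of the allyl part. Energies are electronic energies at ωB97M-V/def2-TZVP//B3LYP-D3(BJ)/def2-SVP in the gas phase; a barrier counts from the minimum at the reactant end of the path. From 35.6 kcal/mol to 38.0 kcal/mol run the middle eight tenths of the card's barriers; the median of all is 37.1 kcal/mol. How far such an estimate carries, the members show: left out in turn and given the median of the others, they are missed by 0.7 kcal/mol on the mean; for 93% of them the estimate lies within two kcal/mol. Made without this reaction, the estimate is 37.1 kcal/mol. The barrier from the calculation itself is 38.1 kcal/mol. Among the card's barriers this one lies at the upper edge of the span that holds eight of ten. The estimate missed by 1.0 kcal/mol, too low; that is about as large as the card's mean error of 0.7 kcal/mol. At the saddle point, for C1-C2 the card's middle eight tenths run from 2.40 Å to 2.48 Å, the card's estimate is 2.45 Å, the calculated length 2.39 Å; for O8-C6 the card's middle eight tenths run from 1.98 Å to 2.08 Å, the card's estimate is 2.03 Å, the calculated length 1.95 Å. By how far its bonds have changed, this is a central transition state.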